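Two bonds must form in `CCOC(=O)[N-:9]/[N+:6](C)=[N:1]/C.C[CH:4]=[CH2:5]>>CCOC(=O)[N:9]1[N:6](C)[N:1](C)[CH2:5][C@@H:4]1C`: N1-C5 and N9-C4. No bond has to break; N1-N6 drops to a single bond, and C5-C4 drops to a single bond. The step drawn here, read from left to right, is a 1,3-dipolar cycloaddition of an azimine to an alkene. The azimine `CCOC(=O)[N-:9]/[N+:6](C)=[N:1]/C` offers N1 and N9 as its two ends, with N6 in the middle and the ethoxycarbonyl group on N9. The alkene `[CH2:5]=[CH:4]C` offers C5, its methylene end, and C4, which bears the methyl group. The product `CCOC(=O)N1[C@@H](C)CN(C)N1C` carries a five-membered ring with three nitrogen atoms in a row. The transition state on this path has the exo shape.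

How high is the barrier of this step? Which kind of energy is meant by that word, and from which starting point does the count run? Throughout, energies are given in electronic energy at ωB97M-V/def2-TZVP//B3LYP-D3(BJ)/def2-SVP in the gas phase, unless something else is named, and a barrier is counted from the separated molecules. The saddle point carries a barrier in electronic energy above the separated molecules at ωB97M-V/def2-TZVP//B3LYP-D3(BJ)/def2-SVP in the gas phase that comes to 11.0 kcal/mol.

The kinds of energy now follow one at a time. With zero-point energy included, the step has a barrier in electronic energy with zero-point energy above the separated molecules at ωB97M-V/def2-TZVP//B3LYP-D3(BJ)/def2-SVP in the gas phase that comes to 12.7 kcal/mol. Enthalpy is the next kind, and the step has a barrier in enthalpy above the separated molecules at ωB97M-V/def2-TZVP//B3LYP-D3(BJ)/def2-SVP in the gas phase that comes to 11.9 kcal/mol. Free energy comes next, and the harmonic treatment gives a barrier in free energy (harmonic, 1 atm) above the separated molecules at ωB97M-V/def2-TZVP//B3LYP-D3(BJ)/def2-SVP in the gas phase that comes to 25.8 kcal/mol. The treatment of the low modes is a further choice, and it yields a barrier in free energy (low modes after Grimme, 1 atm) above the separated molecules at ωB97M-V/def2-TZVP//B3LYP-D3(BJ)/def2-SVP in the gas phase that comes to 25.9 kcal/mol. The standard state of a free energy for dissolved species is the reference concentration at which each species is counted, in place of a reference pressure. In that standard state the harmonic treatment yields a barrier in free energy (harmonic, 1 M) above the separated molecules at ωB97M-V/def2-TZVP//B3LYP-D3(BJ)/def2-SVP in the gas phase that comes to 23.9 kcal/mol. The same standard state, with the low modes treated apart, yields a barrier in free energy (low modes after Grimme, 1 M) above the separated molecules at ωB97M-V/def2-TZVP//B3LYP-D3(BJ)/def2-SVP in the gas phase that comes to 24.1 kcal/mol.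

From where is the barrier counted? Every figure up to this point starts from the separated molecules. With a second zero the calculation gives a barrier in electronic energy above the complex of the two partners at ωB97M-V/def2-TZVP//B3LYP-D3(BJ)/def2-SVP in the gas phase that comes to 17.2 kcal/mol. The harmonic count from the same zero gives a barrier in free energy (harmonic, 1 M) above the complex of the two partners at ωB97M-V/def2-TZVP//B3LYP-D3(BJ)/def2-SVP in the gas phase that comes to 21.5 kcal/mol. How far apart do the two zeros lie? Counted from the complex of the two partners the barrier in electronic energy at B3LYP-D3(BJ)/def2-SVP in the gas phase is 8.0 kcal/mol higher than counted from the separated molecules. The depth of the complex is no sharp number here: in a double-zeta basis close partners borrow each other's basis functions, and that lowers both the complex and the transition state by a few kcal/mol against the separated molecules.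

Where does the step lead? The step has a reaction energy of -36.3 kcal/mol in electronic energy between the minima at the two ends of the path at ωB97M-V/def2-TZVP//B3LYP-D3(BJ)/def2-SVP in the gas phase. The same path has a reaction energy of -33.0 kcal/mol in electronic energy between the minima at the two ends of the path at B3LYP-D3(BJ)/def2-SVP in the gas phase.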